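Which ring carbons can the boron move to in this molecule, and how high is the barrier to each?

Good question; let us take it slowly. Start from the structure as drawn: `C[B:1](C)[C@H:4]1[CH:9]=[CH:8][CH:6]=[C:3]1C1CC1`. The ring in this molecule has five carbons. B1 carries two methyl groups and sits on C4, the saturated ring carbon, which also bears a hydrogen. C4 has two ring neighbours. On one side stands C3, which carries the cyclopropyl group and is double-bonded to C6. On the other side stands C9, which carries a hydrogen and is double-bonded to C8. C6 and C8 are joined by a single bond.

Each neighbour gives one path. One is the shift onto the substituted carbon, `C[B:1](C)[C@H:4]1[CH:9]=[CH:8][CH:6]=[C:3]1C1CC1>>C[B:1](C)[C@@:3]1(C2CC2)[CH:4]=[CH:9][CH:8]=[CH:6]1`. There B1-C3 forms and B1-C4 breaks, C4-C9 and C6-C8 rise to double bonds, and C3-C6 and C8-C9 drop to single bonds. In its product, `C[B:1](C)[C:3]1(C2CC2)[CH:4]=[CH:9][CH:8]=[CH:6]1`, C3 bears both the boron and the cyclopropyl group. The other is the shift away from the group, `C[B:1](C)[C@H:4]1[CH:9]=[CH:8][CH:6]=[C:3]1C1CC1>>C[B:1](C)[C@@H:9]1[CH:4]=[C:3](C2CC2)[CH:6]=[CH:8]1`. There B1-C9 forms and B1-C4 breaks, C4-C3 and C8-C6 rise to double bonds, and C9-C8 and C6-C3 drop to single bonds. Its product is `C[B:1](C)[C@H:9]1[CH:8]=[CH:6][C:3](C2CC2)=[CH:4]1`, where C9 bears the boron and a hydrogen.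

Before any calculation, what would one expect from these drawings? The forecaster reasoned that C3 would have to go from trigonal to tetrahedral on the shift onto the substituted carbon. It expected the methyl groups on boron to press against the cyclopropyl ring at that transition state. It reasoned that the cyclopropyl group would be pulled out of conjugation with the diene, and that this product would be less stable than its isomer. The forecaster thought that the transition state would already feel much of this. It expected C3 to stay trigonal on the shift away from the group. The forecaster expected that the shift away from the group would have the lower barrier, and it guessed a size for the gap between the two barriers.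

What follows is electronic energy at ωB97M-V/def2-TZVP on geometries from B3LYP-D3(BJ)/def2-SVP in the gas phase wherever nothing else is named, with each barrier counted from the reactant at its lowest located minimum. On the order of the two barriers, the blind forecast that the shift away from the group path would have the lower barrier holds: the barrier in electronic energy above the reactant at its lowest located minimum at ωB97M-V/def2-TZVP//B3LYP-D3(BJ)/def2-SVP in the gas phase on the shift away from the group path, 3.0 kcal/mol, is lower than that on the shift onto the substituted carbon path, 8.4 kcal/mol. The blind forecast of 3.0 kcal/mol for the gap by which the shift away from the group path would lie below the other, both barriers taken in electronic energy above the reactant at its lowest located minimum at ωB97M-V/def2-TZVP//B3LYP-D3(BJ)/def2-SVP in the gas phase, came out 2.4 kcal/mol too small. Set side by side, the barrier in electronic energy above the reactant at its lowest located minimum at ωB97M-V/def2-TZVP//B3LYP-D3(BJ)/def2-SVP in the gas phase of the shift onto the substituted carbon path lies 5.4 kcal/mol above that of the shift away from the group path, and the shift away from the group path is favoured over the shift onto the substituted carbon path, of the paths computed.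

Now follow each path to its transition state. By bond order is meant the Wiberg bond order in the IAO basis, by charge the IAO charge, at B3LYP-D3(BJ)/def2-SVP. The transition state is central in both paths. For the two bonds at boron, the calculation finds lengths of 1.77 Å for B1-C3 and 1.84 Å for B1-C4 at the transition state of the shift onto the substituted carbon path. Turning to the other path, the optimised structure has lengths of 1.75 Å for B1-C9 and 1.79 Å for B1-C4 at the transition state of the shift away from the group path. The bond that breaks on both paths can be compared directly: B1-C4 at the transition state of the shift onto the substituted carbon path, 1.84 Å, is longer than that bond at the transition state of the shift away from the group path, 1.79 Å.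

Charges come next. The shift onto the substituted carbon has 0.28 e on B1 at the transition state of the shift onto the substituted carbon path, -0.18 e on C4 and -0.05 e on C3. The other path has 0.26 e on B1 at the transition state of the shift away from the group path, -0.21 e on C4 and -0.20 e on C9. On the carbon that boron departs from, the charge on C4 at the transition state of the shift away from the group path, -0.21 e, is more negative than that at the transition state of the shift onto the substituted carbon path, -0.18 e.

Each path ends at its own product, and the reaction energy in electronic energy between the separate, relaxed molecules of the two sides at ωB97M-V/def2-TZVP//B3LYP-D3(BJ)/def2-SVP in the gas phase on the shift onto the substituted carbon path, 5.2 kcal/mol, is higher than that on the shift away from the group path, 0.7 kcal/mol. A second pair of barriers remains to be seen: the barrier in electronic energy above the reactant at its lowest located minimum at B3LYP-D3(BJ)/def2-SVP in the gas phase on the shift away from the group path, 3.6 kcal/mol, is lower than that on the shift onto the substituted carbon path, 9.7 kcal/mol.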